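In `O=[C:2]=[CH:8]/[CH:6]=[C:1](/c1cccc(Cl)c1)[CH:9]=[CH2:4]>>O=[C:2]1[CH2:4][CH:9]=[C:1](c2cccc(Cl)c2)[CH:6]=[CH:8]1`, the bond to be made is C2-C4, and no link between two atoms has to be broken outright. The step drawn here, read from left to right, is a six-electron ring closure of a dienylketene to a cyclohexa-2,4-dienone.

The reactant is an open chain of six carbons with a ketene at one end and a vinyl group at the other. C2 is the ketene carbon, doubly bonded to oxygen and to C8. C4 is the terminal methylene carbon of the vinyl group, doubly bonded to C9. Between these ends stand C8 and C6, each with one hydrogen, and C1, which carries the vinyl group and a phenyl ring with a chlorine meta to the point of attachment.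

The product is a six-membered cyclic ketone. The new bond C2-C4 joins its carbonyl carbon C2 to C4, the one saturated carbon of the ring, which bears two hydrogens. C2-C8 drops to a single bond, as do C6-C1 and C9-C4. C8-C6 rises to a double bond, and C1-C9 rises to a double bond.

Only the level of the energy changes: the geometries are those of B3LYP-D3(BJ)/def2-SVP; the energies are electronic, in the gas phase; a reaction energy is the difference between the minima at the two ends of the path. For this step the calculation gives a reaction energy of -26.7 kcal/mol at M06-2X/def2-TZVP and of -28.7 kcal/mol at ωB97M-V/def2-TZVP; the shift is -2.0 kcal/mol. Among the 67 steps counted for this class, the median shift is -2.0 kcal/mol and eight of ten fall between -2.4 kcal/mol and -1.8 kcal/mol; this step is among those counted and lies inside that span. Given a further step of the class, the reaction energy at ωB97M-V/def2-TZVP is estimated as the one at M06-2X/def2-TZVP less 2.0 kcal/mol, allowing 0.4 kcal/mol (how far the span above reaches from its median); such a margin covers the move from one level to the other and says nothing of the error left at the second. Worked on this step, -26.7 kcal/mol less 2.0 kcal/mol makes -28.7 kcal/mol: the value at ωB97M-V/def2-TZVP, to the tenth.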